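Reactant end of the path: every bond still as drawn, nothing yet joining the two molecules. The full step: `Br[C:9]#[N+:1][O-:4].C[C:3](C1CC1)=[S:8]>>C[C@@:3]1(C2CC2)[O:4][N:1]=[C:9](Br)[S:8]1`. As drawn, from left to right, this step is a 1,3-dipolar cycloaddition of a nitrile oxide to a thiocarbonyl group.

Reading the left side. In `Br[C:9]#[N+:1][O-:4]`, C9 carries the bromine and is triple-bonded to N1. N1 has the formal positive charge and is singly bonded to O4, which has the formal negative charge. So C9, N1 and O4 make a chain of three atoms. In `C[C:3](C1CC1)=[S:8]`, C3 carries a methyl group and a cyclopropyl ring and is double-bonded to S8.

Now the right side, `C[C@@:3]1(C2CC2)[O:4][N:1]=[C:9](Br)[S:8]1`. It holds a five-membered ring, running C3, O4, N1, C9, S8 and back to C3. The bromine stays on C9, and the methyl group and the cyclopropyl ring stay on C3. The formal charges on N1 and O4 are gone as drawn.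

Two bonds form, C9-S8 and O4-C3. S8-C3 drops to a single bond. C9-N1 is drawn triple on the left and double on the right. So each end of the chain picks up one atom of the carbon-sulfur double bond: C9 takes S8, and O4 takes C3.

What stays open is how the energy runs between these two drawings and where the transition state stands. For these notes, energies are given in electronic energy at B3LYP-D3(BJ)/def2-SVP in the gas phase and a barrier is counted from the complex of the two partners, unless something else is named. Also, bond orders are Wiberg bond orders in the IAO basis.

Now the two pairs of atoms that end up bonded, C9 with S8 and O4 with C3. The point at 24% of the stretch of the path in which the bonds change has an electronic energy at B3LYP-D3(BJ)/def2-SVP in the gas phase of 7.5 kcal/mol above the complex of the two partners, with 2.53 Å for C9-S8 (bond order 0.21), 2.46 Å for O4-C3 (0.14).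

Where does the transition state lie? 28% of the stretch of the path in which the bonds change lies before the transition state.

How high is it? The calculation gives a barrier that comes to 7.6 kcal/mol above the complex of the two partners, in electronic energy at B3LYP-D3(BJ)/def2-SVP in the gas phase. A second level gives a barrier that comes to 9.8 kcal/mol above the complex of the two partners, in electronic energy at ωB97M-V/def2-TZVP//B3LYP-D3(BJ)/def2-SVP in the gas phase.

Early or late, then? Early or late is judged here by the bond orders: on average the two forming bonds have come 21% of their way at the transition state (early under 40%, late over 60%), which makes it early; the place on the way, in per cent of the stretch, is a second measure. The path has a single stage.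

What do C9-S8 and O4-C3 look like beyond the transition state? The point at 76% of the stretch of the path in which the bonds change has an electronic energy at B3LYP-D3(BJ)/def2-SVP in the gas phase of 13.0 kcal/mol below the complex of the two partners, with 1.98 Å for C9-S8 (bond order 0.85), 1.85 Å for O4-C3 (0.64). The point at 76% of that stretch is not the path's end: its energy stands 21.6 kcal/mol above the minimum at the product end of the path. The whole step comes out with a reaction energy that comes to -34.6 kcal/mol between the minima at the two ends of the path, in electronic energy at B3LYP-D3(BJ)/def2-SVP in the gas phase. With the geometries unchanged, a better level, ωB97M-V/def2-TZVP, gives this step a reaction energy of -45.0 kcal/mol.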